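Each end of the four-carbon unit in `C/[CH:2]=[CH:3]/[CH:6]=[CH:9]/C` carries a methyl group, one on C2 and one on C9, while C3 and C6 carry only hydrogen. In `N#C[C:1]#[C:7]C#N`, the two triple-bonded carbons, C1 and C7, each carry a cyano group. The step as drawn is `C/[CH:2]=[CH:3]/[CH:6]=[CH:9]/C.N#C[C:1]#[C:7]C#N>>C[C@H:2]1[CH:3]=[CH:6][C@@H:9](C)[C:7](C#N)=[C:1]1C#N`.

The step drawn here, read from left to right, is a Diels-Alder reaction with an alkyne as the dienophile.

C2-C1 and C9-C7 are the new bonds, and a six-membered ring closes. C3-C6 rises to a double bond, while C2-C3 and C6-C9 each drop to a single bond. C1-C7 is drawn triple on the left and double on the right.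

The forecaster reasoned that the two cyano groups would pull electron density out of the triple bond. It thought the methyl groups would make the diene richer in electrons. The forecaster concluded that this pairing should ease the barrier. Some cost was expected for twisting the diene into its reactive shape and for distorting both partners. The forecaster argued that trading a triple bond and a double bond for two sigma bonds and one pi bond should release energy. It expected the cyano groups to stay conjugated with the alkene left in the ring.

The setting, unless another is named: electronic energy, ωB97M-V/def2-TZVP//B3LYP-D3(BJ)/def2-SVP, the gas phase, with a barrier measured from the separated molecules.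

At the transition state, the reacting atoms form a ring of six atoms. The calculation gives a barrier of 12.9 kcal/mol at ωB97M-V/def2-TZVP//B3LYP-D3(BJ)/def2-SVP in the gas phase, in electronic energy, above the separated molecules. On the height of this climb, the blind forecast of 13.0 kcal/mol for the barrier in electronic energy above the separated molecules at ωB97M-V/def2-TZVP//B3LYP-D3(BJ)/def2-SVP in the gas phase proved 0.1 kcal/mol too high, which counts as a hit.

The same saddle point can be quoted in other kinds of energy. Next comes a barrier of 14.0 kcal/mol at ωB97M-V/def2-TZVP//B3LYP-D3(BJ)/def2-SVP in the gas phase, in electronic energy with zero-point energy, above the separated molecules.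

The enthalpy of activation is the heat content of the saddle point minus that of the starting molecules.

The step then shows a barrier of 13.3 kcal/mol at ωB97M-V/def2-TZVP//B3LYP-D3(BJ)/def2-SVP in the gas phase, in enthalpy, above the separated molecules. The barrier, counted from the separated molecules, moves by 0.4 kcal/mol when enthalpy takes the place of electronic energy at B3LYP-D3(BJ)/def2-SVP in the gas phase: the two values count as about the same.

The free-energy account opens with a barrier of 24.7 kcal/mol at ωB97M-V/def2-TZVP//B3LYP-D3(BJ)/def2-SVP in the gas phase, in free energy (harmonic, 1 atm), above the separated molecules. The barrier, counted from the separated molecules, rises by 11.8 kcal/mol when free energy (harmonic, 1 atm) takes the place of electronic energy at B3LYP-D3(BJ)/def2-SVP in the gas phase. A separate treatment of the low modes leads to a barrier of 25.2 kcal/mol at ωB97M-V/def2-TZVP//B3LYP-D3(BJ)/def2-SVP in the gas phase, in free energy (low modes after Grimme, 1 atm), above the separated molecules. The other standard state brings a barrier of 22.8 kcal/mol at ωB97M-V/def2-TZVP//B3LYP-D3(BJ)/def2-SVP in the gas phase, in free energy (harmonic, 1 M), above the separated molecules and a barrier of 23.4 kcal/mol at ωB97M-V/def2-TZVP//B3LYP-D3(BJ)/def2-SVP in the gas phase, in free energy (low modes after Grimme, 1 M), above the separated molecules.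

Now keep the structures and change the method. One set of structures, the saddle point and the minima on both sides as optimised at B3LYP-D3(BJ)/def2-SVP, gives a barrier in electronic energy above the separated molecules in the gas phase of 7.9 kcal/mol at B3LYP-D3(BJ)/def2-SVP, 11.1 kcal/mol at M06-2X/6-311+G(d,p), 12.7 kcal/mol at M06-2X/def2-TZVP, 7.5 kcal/mol at PBE0-D3(BJ)/def2-TZVP and 12.9 kcal/mol at ωB97M-V/def2-TZVP. Set against the method that made the geometries, from B3LYP-D3(BJ)/def2-SVP to M06-2X/6-311+G(d,p)//B3LYP-D3(BJ)/def2-SVP the barrier, counted from the separated molecules, rises by 3.2 kcal/mol; both barriers are in electronic energy in the gas phase. Likewise, from B3LYP-D3(BJ)/def2-SVP to M06-2X/def2-TZVP//B3LYP-D3(BJ)/def2-SVP the barrier, counted from the separated molecules, rises by 4.8 kcal/mol; both barriers are in electronic energy in the gas phase. In the same comparison, from B3LYP-D3(BJ)/def2-SVP to PBE0-D3(BJ)/def2-TZVP//B3LYP-D3(BJ)/def2-SVP the barrier, counted from the separated molecules, moves by 0.4 kcal/mol: the two values count as about the same; both barriers are in electronic energy in the gas phase.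

That leaves the end of the path. The step has a reaction energy of -67.3 kcal/mol at ωB97M-V/def2-TZVP//B3LYP-D3(BJ)/def2-SVP in the gas phase, in electronic energy, between the minima at the two ends of the path. The geometry method gives a reaction energy of -58.8 kcal/mol at B3LYP-D3(BJ)/def2-SVP in the gas phase, in electronic energy, between the minima at the two ends of the path. The calculation also has a reaction energy of -69.1 kcal/mol at ωB97M-V/def2-TZVP//B3LYP-D3(BJ)/def2-SVP in the gas phase, in electronic energy, between the separate, relaxed molecules of the two sides. The blind forecast of -52.0 kcal/mol for the reaction energy in electronic energy between the separate, relaxed molecules of the two sides at ωB97M-V/def2-TZVP//B3LYP-D3(BJ)/def2-SVP in the gas phase proved 17.1 kcal/mol too high.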